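Before any number is trusted, what does the drawing itself vouch for? The reaction as drawn is `[CH2:2]=[O+:9][O-:7].Brc1ccc([CH:5]=[CH2:8])cc1>>Brc1ccc([C@@H:5]2[O:7][O:9][CH2:2][CH2:8]2)cc1`. The three-atom partner `[CH2:2]=[O+:9][O-:7]` adds to the alkene `[CH2:8]=[CH:5]c1ccc(Br)cc1` and gives `Brc1ccc([C@H:5]2[CH2:8][CH2:2][O:9][O:7]2)cc1`, a molecule with a five-membered ring. Two bonds form, C2-C8 and O7-C5. C5 carries the 4-bromophenyl group, and C8 is a bare methylene end. The second member puts tert-butoxycarbonyl in place of that group, in the alkene `[CH2:8]=[CH:5]C(=O)OC(C)(C)C`, and nothing else differs. The one change sits directly on C5, an atom of a forming bond.

What should such a change do to the barrier? The forecaster reasoned that the aryl ring would delocalize whatever charge or radical character developed at C5. It thought the ring would also lower the empty orbital of the alkene. The forecaster reasoned that the nucleophilic oxygen would prefer the unsubstituted terminus of the ester alkene. It also thought the ester carbonyl would add mild repulsion near the approaching oxygen. The forecaster expected the 4-bromophenyl member to have the lower barrier and put a size on the gap.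

What follows is electronic energy at ωB97M-V/def2-TZVP on geometries from B3LYP-D3(BJ)/def2-SVP in the gas phase wherever nothing else is named, with each barrier counted from the separated molecules. The blind forecast that the 4-bromophenyl member would have the lower barrier does not hold: the barrier in electronic energy above the separated molecules at ωB97M-V/def2-TZVP//B3LYP-D3(BJ)/def2-SVP in the gas phase for the 4-bromophenyl member, -4.9 kcal/mol, is higher than that for the tert-butoxycarbonyl member, -7.2 kcal/mol. As for the size of the difference, the blind forecast of 2.0 kcal/mol for the gap by which the 4-bromophenyl member would lie below the other, both barriers taken in electronic energy above the separated molecules at ωB97M-V/def2-TZVP//B3LYP-D3(BJ)/def2-SVP in the gas phase, came out 4.3 kcal/mol too large. Across the pair, the barrier in electronic energy above the separated molecules at ωB97M-V/def2-TZVP//B3LYP-D3(BJ)/def2-SVP in the gas phase of the 4-bromophenyl member lies 2.3 kcal/mol above that of the tert-butoxycarbonyl member.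

What do the transition states themselves have to say? Start at the atom that carries the group: how far is O7 from C5? O7-C5 at the transition state of the tert-butoxycarbonyl member, 2.41 Å, is shorter than that bond at the transition state of the 4-bromophenyl member, 2.57 Å. Then the other forming bond: how far is C2 from C8? C2-C8 at the transition state of the tert-butoxycarbonyl member, 2.40 Å, is shorter than that bond at the transition state of the 4-bromophenyl member, 2.47 Å.

A distance is only a distance, and the bonding has to be asked about separately. The bond orders are of Wiberg's kind, in the IAO basis, at B3LYP-D3(BJ)/def2-SVP. The mean share of their change in bond order that the two forming bonds have made at the transition state of the tert-butoxycarbonyl member, 16%, and that at the transition state of the 4-bromophenyl member, 15%, are about the same, and the transition state is early in both members. How evenly do the two bonds change? The synchronicity at the transition state of the tert-butoxycarbonyl member, 0.85, is larger than that at the transition state of the 4-bromophenyl member, 0.79.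

Where does the step end? The reaction energy in electronic energy between the separate, relaxed molecules of the two sides at ωB97M-V/def2-TZVP//B3LYP-D3(BJ)/def2-SVP in the gas phase for the tert-butoxycarbonyl member, -69.1 kcal/mol, and that for the 4-bromophenyl member, -70.1 kcal/mol, are about the same. And what does the level used for the geometries give for the two barriers? The barrier in electronic energy above the separated molecules at B3LYP-D3(BJ)/def2-SVP in the gas phase for the 4-bromophenyl member, -7.5 kcal/mol, is higher than that for the tert-butoxycarbonyl member, -10.8 kcal/mol.

Does the O7-C5 distance at the transition state go with the barrier in this pair?

In this pair the lower barrier in electronic energy above the separated molecules at ωB97M-V/def2-TZVP//B3LYP-D3(BJ)/def2-SVP in the gas phase goes with the shorter O7-C5 distance at the transition state.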